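The bonds to be made and broken in `[CH3:7][OH:1].C/[N:4]=[CH:5]/c1cccc(C#N)c1>>[CH2:7]=[O:1].C[NH:4][CH2:5]c1cccc(C#N)c1` are these: H7-C5 and H1-N4 form, H7-C7 and O1-H1 break.

As drawn, from left to right, this step is an uncatalysed transfer of two hydrogens from an alcohol to an imine.

What is the alcohol on the left? It is methanol, `[CH3:7][OH:1]`. C7 carries O1, H7 and two further hydrogens, and O1 carries H1.

What is the imine beside it? In `C/[N:4]=[CH:5]/c1cccc(C#N)c1`, N4 is doubly bonded to C5 and bears a methyl group. C5 bears one hydrogen and a benzene ring. The cyano group stands on that ring, meta to the ring carbon that holds C5.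

What does the alcohol become? Stripped of H1 and H7, it is formaldehyde, `[CH2:7]=[O:1]`. C7-O1 rises to a double bond, and C7 has two hydrogens.

What does the imine become? With the former H1 on N4 and the former H7 on C5, it is an amine, `C[NH:4][CH2:5]c1cccc(C#N)c1`. C5-N4 drops to a single bond. N4 now bears the former H1, the methyl group and C5, and C5 is a methylene carbon between N4 and the ring, holding the former H7 beside its original hydrogen.

By reaction energy is meant the difference between the separate, relaxed molecules of the two sides; one set of geometries, optimised at B3LYP-D3(BJ)/def2-SVP, serves both levels; the comparison is of electronic energies in the gas phase.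

From B3LYP-D3(BJ)/def2-SVP to ωB97M-V/def2-TZVP this step's reaction energy goes from 2.2 kcal/mol to 2.5 kcal/mol; that is a shift of +0.3 kcal/mol.

Over 168 counted steps of this class, shifts run from +0.2 kcal/mol to +2.8 kcal/mol in eight cases of ten, with a median of +1.7 kcal/mol; this step, one of those counted, lies inside that span.

For a further step in this class, add 1.7 kcal/mol to the value at B3LYP-D3(BJ)/def2-SVP, and the result estimates that step's reaction energy at ωB97M-V/def2-TZVP; 1.5 kcal/mol is the margin, as far as that span reaches from the median; such a margin covers the move from one level to the other and says nothing of the error left at the second.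

This step by the rule: 2.2 kcal/mol plus 1.7 kcal/mol comes to 3.9 kcal/mol; at ωB97M-V/def2-TZVP the calculation gives 2.5 kcal/mol, 1.4 kcal/mol away, inside the margin.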